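Let us start with what is drawn on the board. One molecule is `Cl[c:9]1[cH:8][cH:2][cH:3]o1`, a five-membered ring with one ring oxygen. C9 carries the chlorine and is bonded to that ring oxygen; C3, on the other side of the oxygen, carries a hydrogen, and C8 and C2 make up the back of the ring. The other molecule is `C[N:1]=[O:4]`, where N1 bears a methyl group and is doubly bonded to O4. In the product `C[N:1]1[O:4][C@@H:3]2[CH:2]=[CH:8][C@@:9]1(Cl)O2` two bonds are new: C9-N1 forms and C3-O4 forms. C9-C8 drops to a single bond, C2-C3 drops to a single bond, N1-O4 drops to a single bond, and C8-C2 rises to a double bond. The ring oxygen ends up as a one-atom bridge between C9 and C3. At the transition state the reacting atoms form a ring of six atoms, and its shape is exo.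

Before any energy goes on the board, we recall what one would expect from the structures alone. The forecaster reasoned that the nitrogen-oxygen double bond is weak and reactive, so that the saddle point should be reached cheaply. It thought the chlorine would slow the addition only slightly. On the energy of reaction, the forecaster argued that two new single bonds would pay for two lost double bonds. It reasoned that giving up the stabilisation of the five-membered ring, and ending with a bridged product that keeps a weak nitrogen-oxygen single bond, should take away part of that gain.

Now we need a convention: barriers are counted from the separated molecules; unless something else is named they are given in electronic energy, in the gas phase, at ωB97M-V/def2-TZVP//B3LYP-D3(BJ)/def2-SVP. For the height of the saddle point we write down a barrier of 22.8 kcal/mol in electronic energy above the separated molecules at ωB97M-V/def2-TZVP//B3LYP-D3(BJ)/def2-SVP in the gas phase. On that height, the blind forecast of 13.0 kcal/mol for the barrier in electronic energy above the separated molecules at ωB97M-V/def2-TZVP//B3LYP-D3(BJ)/def2-SVP in the gas phase lies 9.8 kcal/mol under the calculated value. For the product side the calculation gives a -7.6 kcal/mol reaction energy in electronic energy between the separate, relaxed molecules of the two sides at ωB97M-V/def2-TZVP//B3LYP-D3(BJ)/def2-SVP in the gas phase. The blind forecast of -12.0 kcal/mol for the reaction energy in electronic energy between the separate, relaxed molecules of the two sides at ωB97M-V/def2-TZVP//B3LYP-D3(BJ)/def2-SVP in the gas phase lies 4.4 kcal/mol under the calculated value.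

Next we keep the geometries and change the level: on the geometries optimised at B3LYP-D3(BJ)/def2-SVP, the saddle point's and those of the minima on both sides, the barrier in electronic energy above the separated molecules in the gas phase comes to 16.2 kcal/mol at B3LYP-D3(BJ)/def2-SVP, 22.2 kcal/mol at B3LYP/6-31G(d), 13.8 kcal/mol at PBE0-D3(BJ)/def2-SVP, 20.6 kcal/mol at ωB97X-D/def2-SVP and 22.8 kcal/mol at ωB97M-V/def2-TZVP. Set against the geometry's own level, going from B3LYP-D3(BJ)/def2-SVP to B3LYP/6-31G(d)//B3LYP-D3(BJ)/def2-SVP, in electronic energy in the gas phase, raises the barrier, counted from the separated molecules, by 6.1 kcal/mol. With the next functional, going from B3LYP-D3(BJ)/def2-SVP to PBE0-D3(BJ)/def2-SVP//B3LYP-D3(BJ)/def2-SVP, in electronic energy in the gas phase, lowers the barrier, counted from the separated molecules, by 2.3 kcal/mol. For the third one, going from B3LYP-D3(BJ)/def2-SVP to ωB97X-D/def2-SVP//B3LYP-D3(BJ)/def2-SVP, in electronic energy in the gas phase, raises the barrier, counted from the separated molecules, by 4.4 kcal/mol.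

The medium comes at the end. For acetonitrile, going from the gas phase to a conductor-like polarizable continuum model of acetonitrile at B3LYP-D3(BJ)/def2-SVP, in electronic energy, moves the barrier, counted from the separated molecules, by 0.1 kcal/mol, which counts as about the same, and going from the gas phase to the SMD (solvation model based on density) continuum model of acetonitrile at B3LYP-D3(BJ)/def2-SVP, in electronic energy, moves the barrier, counted from the separated molecules, by 0.6 kcal/mol, which counts as about the same. For toluene, going from the gas phase to a conductor-like polarizable continuum model of toluene at B3LYP-D3(BJ)/def2-SVP, in electronic energy, moves the barrier, counted from the separated molecules, by 0.0 kcal/mol, which counts as about the same, and going from the gas phase to the SMD (solvation model based on density) continuum model of toluene at B3LYP-D3(BJ)/def2-SVP, in electronic energy, moves the barrier, counted from the separated molecules, by 0.2 kcal/mol, which counts as about the same.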